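In `C=[C:3](C)[O:7]/[C:9](C)=[N:6]/O>>C=[C:3](C)[N:6](O)[C:9](C)=[O:7]`, a methyl group sits on C9, a hydroxyl group sits on N6, and C3 carries a methyl group and a terminal methylene group. In this step, as in every member of its class, a carbon-nitrogen bond forms, a carbon-oxygen bond breaks, a carbon-oxygen single bond becomes a double bond and a carbon-nitrogen double bond becomes a single bond; the members are steps that start from one molecule, all from two public data sets and recomputed here. The class takes in which changing bonds share an atom and leaves out all else in a structure; in size the members go up to 9 non-hydrogen atoms. The reactant is a single open-chain molecule in which O7 bridges two carbons: C3, an alkene carbon joined by a double bond to the methylene group, and C9, joined by a double bond to N6. N6 is bonded to C9 and to the hydroxyl oxygen, and C3 and N6 stand at the two ends of the chain C3, O7, C9, N6. In the step, the alkene carbon C3 exchanges O7 for N6 as its partner: C3-N6 forms and C3-O7 breaks. C9-O7 rises to a double bond, and C9-N6 drops to a single bond. At the saddle point, the reacting atoms C3, O7, C9 and N6 form a ring of four atoms. The product is an amide: O7 is now a carbonyl oxygen on C9, and N6 bears C9, the hydroxyl group and the alkene carbon C3. Gas phase, electronic energies, barriers from the minimum at the reactant end of the path; the geometries come from B3LYP-D3(BJ)/def2-SVP. Between B3LYP-D3(BJ)/def2-SVP and ωB97M-V/def2-TZVP this step's barrier moves by +1.4 kcal/mol: from 46.9 kcal/mol to 48.3 kcal/mol. For that change the class's median is +1.5 kcal/mol over 50 steps computed alike; eight of ten lie between +0.1 kcal/mol and +4.7 kcal/mol; this step lies inside that span. A median move of +1.5 kcal/mol is less than the scatter around it: the allowance counts for more than the median; for a next step of this class computed alike, add the class's median to its barrier at B3LYP-D3(BJ)/def2-SVP and allow 3.2 kcal/mol either way for the barrier at ωB97M-V/def2-TZVP: the sum lay that near in eight of ten or more of the steps counted. On this step itself the barrier at B3LYP-D3(BJ)/def2-SVP lies 1.4 kcal/mol from the one at ωB97M-V/def2-TZVP; the median added brings it to 48.4 kcal/mol, 0.1 kcal/mol away: within the allowance. The 50 steps counted include this step.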